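Start with what you can read off the drawing. Here is the cyclopropyl member: `C/[N+:6]([O-:7])=[CH:4]/C1CC1.N#C/[CH:3]=[CH:9]/C#N>>C[N:6]1[O:7][C@H:9](C#N)[C@@H:3](C#N)[C@@H:4]1C1CC1`. On the left, C4 carries a cyclopropyl ring and one hydrogen, and it is doubly bonded to N6. N6 carries a methyl group and O7. In the other molecule, C3 and C9 are joined by a double bond, and each carries a cyano group. Now the methyl member, with `C/[CH:4]=[N+:6](/C)[O-:7]` in place of that left-hand molecule. What has been changed? The group on C4, and nothing else. Where does that group sit? Right on a reacting atom: C4-C3 forms, and O7-C9 forms. C4-N6 drops to a single bond, C3-C9 drops to a single bond, and a five-membered ring closes.

So what would you expect from the structures alone? The forecaster reasoned that the bent ring bonds would make cyclopropyl the stronger donor. It reasoned that this donation would stabilize the partial positive character developing at C4. The forecaster thought that conjugation in the reactant would be partly lost once C4 pyramidalized, and that this would claw back some of the gain. The forecaster concluded that the cyclopropyl member should have the lower barrier. The forecaster guessed a figure for the gap as well.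

Before any energy, a word on how to read them: unless the sentence names something else, read every energy as electronic energy at ωB97M-V/def2-TZVP on geometries from B3LYP-D3(BJ)/def2-SVP in the gas phase and every barrier as measured from the separated molecules. On the direction of the effect, the blind forecast that the cyclopropyl member would have the lower barrier holds: the barrier in electronic energy above the separated molecules at ωB97M-V/def2-TZVP//B3LYP-D3(BJ)/def2-SVP in the gas phase for the cyclopropyl member, 3.9 kcal/mol, is lower than that for the methyl member, 6.0 kcal/mol. In the calculation, the barrier in electronic energy above the separated molecules at ωB97M-V/def2-TZVP//B3LYP-D3(BJ)/def2-SVP in the gas phase of the cyclopropyl member lies 2.1 kcal/mol below that of the methyl member. The blind forecast of 1.0 kcal/mol for the gap by which the cyclopropyl member would lie below the other, both barriers taken in electronic energy above the separated molecules at ωB97M-V/def2-TZVP//B3LYP-D3(BJ)/def2-SVP in the gas phase, came out 1.1 kcal/mol too small, which counts as a hit.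

Now look at the two transition states. The group sits on C4. The bond to ask about next is C4-C3. The cyclopropyl member shows C4-C3 at 2.08 Å and O7-C9 at 1.97 Å at the transition state of the cyclopropyl member, and the methyl member shows C4-C3 at 2.09 Å and O7-C9 at 2.01 Å at the transition state of the methyl member. You will want bond orders too, and bond orders are Wiberg bond orders in the IAO basis, at B3LYP-D3(BJ)/def2-SVP. Set beside each other, the two members are about the same in the C4-C3 distance, the mean share of their change in bond order that the two forming bonds have made and the synchronicity, all at the transition state.

And the bond from oxygen, on the far side of the ring? O7-C9 at the transition state of the cyclopropyl member, 1.97 Å, is shorter than that bond at the transition state of the methyl member, 2.01 Å. Where on the path do these saddle points stand? The transition state is central in both members.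

Where does the step end? The reaction energy in electronic energy between the separate, relaxed molecules of the two sides at ωB97M-V/def2-TZVP//B3LYP-D3(BJ)/def2-SVP in the gas phase for the methyl member, -30.6 kcal/mol, and that for the cyclopropyl member, -30.1 kcal/mol, are about the same.

Finally, compare one more pair of barriers. The barrier in electronic energy above the separated molecules at B3LYP-D3(BJ)/def2-SVP in the gas phase for the methyl member, 1.6 kcal/mol, is higher than that for the cyclopropyl member, 0.5 kcal/mol.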